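I start with what is drawn. The reactant is `C=[C:8]=[CH:5][CH:2]=[O:6]`. C8 is the middle carbon of three cumulated carbons. On one side it carries a terminal methylene end, on the other it is double-bonded to C5. C5 bears one hydrogen and is joined to C2. C2 is the aldehyde carbon, double-bonded to O6. I read O6, C2, C5 and C8 as one chain of four atoms.

The product is `C=[C:8]1[O:6][CH:2]=[CH:5]1`. It is a ring of four atoms with the methylene group still attached outside it. I list what must happen. C8-O6 forms. C5-C8 drops to a single bond. C2-C5 rises to a double bond. C2-O6 drops to a single bond. No bond is marked as breaking.

Now the outlook from the structures alone. The forecaster reasoned that a small ring is bought at the price of the open chain's conjugation. It reasoned that the product should therefore lie above the reactant in energy. From that the forecaster concluded that the transition state would be late, with the ring well on its way to closure. The forecaster argued that an energy-costly closure, whose reverse opening should have a barrier of its own, would have a high forward barrier. The forecaster pictured all the motions going as a single event, so it expected one stage with no plateau.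

I fix my conventions before any number. For energies, what follows is electronic energy at B3LYP-D3(BJ)/def2-SVP in the gas phase wherever nothing else is named, with each barrier counted from the minimum at the reactant end of the path. For bonding, the bond orders are of Wiberg's kind, in the IAO basis and the charges are IAO charges.

I walk the path from the reactant end. My eye stays on the gap between the oxygen and the middle carbon. At the opening of the stretch the calculation finds this: 1% into the stretch of the path in which the bonds change, the electronic energy at B3LYP-D3(BJ)/def2-SVP in the gas phase stands at 24.7 kcal/mol above the minimum at the reactant end of the path; C8-O6 is 2.22 Å long (bond order 0.12).

Where is the top? Computed, the transition state comes at 40% of the stretch of the path in which the bonds change. At that place the reacting atoms form a ring of four atoms. The path's own summit amounts to a 40.4 kcal/mol barrier in electronic energy above the minimum at the reactant end of the path at B3LYP-D3(BJ)/def2-SVP in the gas phase. Right beside it I set the second level's value, a 39.8 kcal/mol barrier in electronic energy above the minimum at the reactant end of the path at ωB97M-V/def2-TZVP//B3LYP-D3(BJ)/def2-SVP in the gas phase.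

How far along is the new bond around there? By bond order, C8-O6 is half changed at 43% of the stretch of the path in which the bonds change.

I go on past the top, toward the product side. Again I look at the oxygen-carbon contact and at the energy. On that side, 76% into the stretch of the path in which the bonds change, the electronic energy at B3LYP-D3(BJ)/def2-SVP in the gas phase stands at 28.7 kcal/mol above the minimum at the reactant end of the path; C8-O6 is 1.69 Å long (bond order 0.79).

Now the accounts. On the height of the climb, the blind forecast of 38.0 kcal/mol for the barrier in electronic energy above the minimum at the reactant end of the path at B3LYP-D3(BJ)/def2-SVP in the gas phase lies 2.4 kcal/mol under the calculated value. The blind forecast that the transition state would be late does not hold: judged by how far the bond changes have come, the transition state is central. As to the course of the path, the forecast that the path would run in one stage holds: the path runs in one stage.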